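Shown `C(NCc1[c:8](Cl)[cH:7][c:5](c(OC)c1)O)(NCc1ccc(C(C)(C)C)cc1)=S.[CH3:1]>>[C:5]1(O)C(=CC(CNC(NCc2ccc(cc2)C(C)(C)C)=S)=[C:8](Cl)[C@H:7]1[CH3:1])OC`, the forecaster pictured a ring carbon at C7 turning from flat toward tetrahedral. In kind, the step is an addition of a small carbon radical to a ring carbon of a six-membered aromatic ring. The methyl radical carries the label C1. In the substrate, C7 bears a hydrogen and stands between C5, which carries the hydroxy group, and C8, which carries the chlorine. The same ring also bears a methoxy group and a side chain with a thiourea group. In the product, C7 is bonded to C1, C5, C8 and a hydrogen. C7-C1 forms; C7-C5 becomes single; C8-C7 drops to a single bond.

The forecaster reasoned that the new carbon-carbon bond would pay for what the ring gives up. The unpaired electron should spread over C5, C8 and the ring carbon para to C7. The hydroxy group and the chlorine should then offer some stabilisation through their lone pairs, and that should lower the barrier slightly. The forecaster judged the penalty from the two flanking substituents to be minor. The forecaster assumed that the methyl radical would be nearly neutral in polarity, so that the electron-rich ring would gain little from polar effects. The thiourea side chain should act as a spectator. The forecaster reasoned that the free-energy barrier would be an electronic barrier plus the cost of joining two species into one at standard state, after allowing for the gain in zero-point energy. The forecaster expected an early transition state, with the forming C7-C1 bond much longer than a normal single bond. The mild stabilisation should keep that distance near the usual value for methyl additions to aromatic rings.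

For the energies that come next, barriers count from the isolated molecules, in gas-phase free energy (298 K, 1 atm, Grimme's treatment of low modes). A neural network potential named OrbMol v2 provided both energies and geometries. The step comes out with a -7.3 kcal/mol reaction energy, between the isolated, relaxed molecules of the two sides. To reach the saddle point, the system must climb a 17.7 kcal/mol barrier. The blind forecast of 18.0 kcal/mol for the barrier lies 0.3 kcal/mol over the calculated value. The path was traced from a single starting conformer.

The geometry comes next, beginning with the two ring bonds at C7. The ring of the substrate has C7-C5 measuring 1.38 Å at the path's reactant end and a C8-C7 distance of 1.39 Å at the reactant end. Next stand a C7-C5 distance of 1.40 Å in the transition state and a C8-C7 distance of 1.41 Å at the saddle. A further set has C7-C1 measuring 1.54 Å at the path's end, a C7-C5 distance of 1.49 Å at the product end and a C8-C7 distance of 1.50 Å at the end of the path. The bond that forms has a C7-C1 separation of 2.19 Å in the transition structure. The forecast of 2.28 Å for C7-C1 is 0.09 Å longer than the calculated value. The potential mimics ωB97M-V/def2-TZVPD. One shift fitted to DFT on similar steps raised the energy of the separated reactants by four tenths of a kcal/mol.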